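At the reactant end of the path there are two separate molecules, and no bond joins them. The reaction as drawn is `[CH:2]#[N+:7][O-:4].C1C[C:6](=[O:9])C1>>C1C[C:6]2(C1)[O:4][N:7]=[CH:2][O:9]2`. As drawn, from left to right, this step is a 1,3-dipolar cycloaddition of a nitrile oxide to a carbonyl group. The nitrile oxide `[CH:2]#[N+:7][O-:4]` is a chain of three heavy atoms: C2 carries one hydrogen and is drawn with a triple bond to N7, N7 bears a formal positive charge, and O4, bonded to N7 by a single bond, bears a formal negative charge. The carbonyl partner `C1C[C:6](=[O:9])C1` is a four-membered ring of carbon atoms, and its ring atom C6 carries O9 through a double bond. The other three ring atoms are methylene groups, and none of their bonds changes as drawn. The product `C1C[C:6]2(C1)[O:4][N:7]=[CH:2][O:9]2` holds a five-membered ring made of C2, N7, O4, C6 and O9. C6 remains a member of the four-membered ring as well, so the two rings share this one atom. Reading across the arrow, two bonds form: C2-O9, between the carbon end of the nitrile oxide and the carbonyl oxygen, and O4-C6, between its oxygen end and the carbonyl carbon. O9-C6 drops to a single bond. C2-N7 is drawn triple on the left and double on the right. Both ends of the three-atom chain find a partner in the same carbonyl group, and the formal charges on N7 and O4 are gone from the product as drawn.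

What follows is electronic energy at B3LYP-D3(BJ)/def2-SVP in the gas phase wherever nothing else is named, with each barrier counted from the complex of the two partners. The bond orders are of Wiberg's kind, in the IAO basis. The atoms to look at are the pairs C2 with O9 and O4 with C6. At 4% of the stretch of the path in which the bonds change the electronic energy at B3LYP-D3(BJ)/def2-SVP in the gas phase is 10.9 kcal/mol above the complex of the two partners, with C2-O9 at 2.30 Å (bond order 0.06), O4-C6 at 2.46 Å (0.07). Along the path the bonds change in one stage.

Where does the transition state lie on this stretch? The transition state comes at 37% of the stretch of the path in which the bonds change. How high is it? The calculation gives a barrier of 21.0 kcal/mol in electronic energy above the complex of the two partners at B3LYP-D3(BJ)/def2-SVP in the gas phase. Beside it stands a barrier of 21.9 kcal/mol in electronic energy above the complex of the two partners at ωB97M-V/def2-TZVP//B3LYP-D3(BJ)/def2-SVP in the gas phase. How far have C2-O9 and O4-C6 come by their bond orders at that point? The two forming bonds have made 30% of their change in bond order at the transition state, on average: by that measure (under 40% early, over 60% late) it is early; where it lies on the way, in per cent of the stretch, is another measure. The distances to read at the saddle point are those of C2-O9 and O4-C6. At 37% of the stretch of the path in which the bonds change the electronic energy at B3LYP-D3(BJ)/def2-SVP in the gas phase is 21.0 kcal/mol above the complex of the two partners, with C2-O9 at 1.91 Å (bond order 0.35), O4-C6 at 2.19 Å (0.27). At 37% of that stretch the path is not yet at its end: the energy there lies 45.3 kcal/mol above the minimum at the product end of the path. The step has a -24.3 kcal/mol reaction energy in electronic energy between the minima at the two ends of the path at B3LYP-D3(BJ)/def2-SVP in the gas phase.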